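The left side of `CC(=O)N(C)c1cc[c:1](-[c:4]2[n:7][o:8][c:2](=O)[o:6]2)cn1>>CC(=O)N(C)c1cc[c:1]([N:7]=[C:4]=[O:6])cn1.O=[C:2]=[O:8]` has a pyridine ring whose carbon C1 carries a five-membered ring through C4. That ring runs C4, N7, O8, C2, O6, with a carbonyl group on C2. C4 therefore has C1, N7 and O6 as neighbours. Across the pyridine ring from C1 sits an amide nitrogen bearing a methyl and an acetyl group. On the right, N7 stands on C1 in the isocyanate, and C2 and O8 leave as carbon dioxide. C1-N7 forms, while C1-C4, N7-O8 and C2-O6 break.

The step drawn here, read from left to right, is a loss of carbon dioxide from a dioxazolone to an isocyanate (the Lossen type).

The forecaster reasoned that the weak N7-O8 bond would stretch first and that the pyridyl carbon would shift to N7 in one concerted step. The forecaster argued that the amide donor should help this shift and that the pyridine nitrogen should pull the opposite way, so the two effects would roughly cancel. The forecaster judged that the barrier should be governed by three bonds breaking against only one forming. For the overall change, one would expect a strongly exothermic step. The forecaster reasoned that carbon dioxide and an isocyanate should be very stable products. It argued that they would replace a ring holding a weak nitrogen-oxygen single bond and that two molecules would be made from one.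

Unless something else is named, an energy here is an electronic energy at ωB97M-V/def2-TZVP on geometries from B3LYP-D3(BJ)/def2-SVP in the gas phase, and a barrier is counted from the reactant at its lowest located minimum. The calculation places this step behind a 45.1 kcal/mol barrier in electronic energy above the reactant at its lowest located minimum at ωB97M-V/def2-TZVP//B3LYP-D3(BJ)/def2-SVP in the gas phase. The blind forecast of 32.0 kcal/mol for the barrier in electronic energy above the reactant at its lowest located minimum at ωB97M-V/def2-TZVP//B3LYP-D3(BJ)/def2-SVP in the gas phase lies 13.1 kcal/mol under the calculated value.

The same saddle point can be quoted in other kinds of energy. With zero-point energy included, the step faces a 42.0 kcal/mol barrier in electronic energy with zero-point energy above the reactant at its lowest located minimum at ωB97M-V/def2-TZVP//B3LYP-D3(BJ)/def2-SVP in the gas phase. The next kind of energy brings a 42.7 kcal/mol barrier in enthalpy above the reactant at its lowest located minimum at ωB97M-V/def2-TZVP//B3LYP-D3(BJ)/def2-SVP in the gas phase. The harmonic treatment of free energy yields a 41.0 kcal/mol barrier in free energy (harmonic, 1 atm) above the reactant at its lowest located minimum at ωB97M-V/def2-TZVP//B3LYP-D3(BJ)/def2-SVP in the gas phase.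

The treatment of low modes after Grimme gives each vibration an entropy between that of a harmonic oscillator and that of a free rotor, nearer the rotor the softer the vibration, while zero-point energy and enthalpy stay harmonic. This treatment yields a 41.2 kcal/mol barrier in free energy (low modes after Grimme, 1 atm) above the reactant at its lowest located minimum at ωB97M-V/def2-TZVP//B3LYP-D3(BJ)/def2-SVP in the gas phase. A change of standard state brings a 41.2 kcal/mol barrier in free energy (low modes after Grimme, 1 M) above the reactant at its lowest located minimum at ωB97M-V/def2-TZVP//B3LYP-D3(BJ)/def2-SVP in the gas phase.

The count may also begin elsewhere. The minimum at the reactant end of the path is a starting point of its own, and from it the calculation has a 44.9 kcal/mol barrier in electronic energy above the minimum at the reactant end of the path at ωB97M-V/def2-TZVP//B3LYP-D3(BJ)/def2-SVP in the gas phase.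

The step leads to a -39.4 kcal/mol reaction energy in electronic energy between the minima at the two ends of the path at ωB97M-V/def2-TZVP//B3LYP-D3(BJ)/def2-SVP in the gas phase. The geometry method gives a -45.4 kcal/mol reaction energy in electronic energy between the minima at the two ends of the path at B3LYP-D3(BJ)/def2-SVP in the gas phase. The calculation also has a -36.4 kcal/mol reaction energy in electronic energy between the separate, relaxed molecules of the two sides at ωB97M-V/def2-TZVP//B3LYP-D3(BJ)/def2-SVP in the gas phase. The blind forecast of -50.0 kcal/mol for the reaction energy in electronic energy between the separate, relaxed molecules of the two sides at ωB97M-V/def2-TZVP//B3LYP-D3(BJ)/def2-SVP in the gas phase lies 13.6 kcal/mol under the calculated value.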